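The first thought on seeing the two structures would be to ask which end of each molecule should bond to which. The step on the page is `N#CC[N:4]=[N+:9]=[N-:8].CC(=O)c1ccc([C:2]#[C:1]C)cc1>>CC(=O)c1ccc(-[c:2]2[n:8][n:9][n:4](CC#N)[c:1]2C)cc1`. The step drawn here, read from left to right, is a 1,3-dipolar cycloaddition of an azide to an alkyne. Partner A is `N#CC[N:4]=[N+:9]=[N-:8]`, which bears N4, N8 and N9, and partner B is `C[C:1]#[C:2]c1ccc(C(C)=O)cc1`, which bears C1 and C2.

Start with what the drawing gives. N4 carries the cyanomethyl group and stands at one end of the three-nitrogen chain. N8 stands at the other end, and N9 sits between them. On the alkyne, C1 bears a methyl group. C2 bears the benzene ring, and that ring has an acetyl group in the para position. Two bonds form, N4-C1 and N8-C2. The product is drawn with a five-membered ring of three nitrogens and two carbons. Its methyl-bearing carbon is bonded to the nitrogen with the cyanomethyl group, and its aryl-bearing carbon is bonded to N8.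

The forecaster reasoned that the cyanomethyl group and the acetyl group would each pull electron density away from their own molecule. It expected neither molecule to act as a strong donor toward the other. The forecaster thought the gap between the frontier orbitals would stay wide. An alkyne with a group on each carbon should also bend less easily than a terminal one. The forecaster concluded that the barrier would sit somewhat above that of a simple azide with a simple alkyne.

The two new bonds should both be partly formed at the transition state. The forecaster argued that N8 would be the more electrophilic end of the azide. It reasoned that C2 could stabilise developing charge through the acetyl-bearing ring. N8-C2 was therefore expected to be the shorter of the two new bonds, with N4-C1 the longer one. The forecaster judged that the transition state would sit roughly midway along the path.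

Now to the calculation. What follows is enthalpy at ωB97M-V/def2-TZVP on geometries from B3LYP-D3(BJ)/def2-SVP in the gas phase, with each barrier counted from the complex of the two partners, wherever nothing else is named. The calculation gives a barrier of 24.3 kcal/mol above the complex of the two partners, in enthalpy at ωB97M-V/def2-TZVP//B3LYP-D3(BJ)/def2-SVP in the gas phase. The blind forecast of 27.0 kcal/mol for the barrier in enthalpy above the complex of the two partners at ωB97M-V/def2-TZVP//B3LYP-D3(BJ)/def2-SVP in the gas phase proved 2.7 kcal/mol too high. The whole step carries a reaction energy of -66.0 kcal/mol between the minima at the two ends of the path, in enthalpy at ωB97M-V/def2-TZVP//B3LYP-D3(BJ)/def2-SVP in the gas phase.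

Next comes the geometry of the saddle point, which is what a chemist would want to picture. The optimised structure has N4-C1 measuring 2.22 Å at the transition state. The forecast of 2.23 Å for N4-C1 proved 0.01 Å too long, which counts as a hit. The other new bond comes out with N8-C2 measuring 2.21 Å. The forecast of 2.16 Å for N8-C2 proved 0.05 Å too short, which counts as a hit. For scale, the finished ring has N4-C1 measuring 1.37 Å at the product end of the path and N8-C2 measuring 1.37 Å.

Distances give only the outline, so the electrons come next. The bond orders are of Wiberg's kind, in the IAO basis and the charges are IAO charges, at B3LYP-D3(BJ)/def2-SVP. The two new bonds show an N4-C1 bond order of 0.26 at the transition state and an N8-C2 bond order of 0.28. Two bonds of the starting molecules also belong in this view, and the same structure carries an N9-N8 bond order of 2.15 and a C1-C2 bond order of 2.42. Between the two molecules, partner A has taken up 0.04 e of charge at the transition state, and partner B has given up 0.04 e of charge at the transition state.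

What remains is the course of the path and the place of the saddle point on it. The path has a single stage, and along the path N8-C2 and N4-C1 change together. N8-C2 and N4-C1 are about equally far along at the transition state. The two forming bonds have made 21% of their change in bond order on average at the transition state. As for the place of the saddle point on the path, the blind forecast that the transition state would be central does not hold: this is an early transition state.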